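Take the bonds that have to be made and broken, and read them off this reaction: `C/[N+:5]([CH2-:7])=[CH:2]/C#N.CO[C:9](C)=[CH2:8]>>CO[C@@:9]1(C)[CH2:7][N:5](C)[C@@H:2](C#N)[CH2:8]1`. The step drawn here, read from left to right, is a 1,3-dipolar cycloaddition of an azomethine ylide to an alkene. Which bonds, then? C2-C8 forms and C7-C9 forms, two new carbon-carbon bonds, and C8-C9 and C2-N5 each drop to a single bond. Which pair of atoms comes apart? In the drawing, none does. What do you have on the left? The ylide is a chain of three atoms: C2, N5 and C7. N5 carries the formal positive charge and a methyl group, and a double bond joins it to C2. C2 holds one hydrogen and the cyano group. C7 is a methylene end with the formal negative charge. In the alkene, C8 is an unsubstituted methylene end, and C9 carries a methoxy group and a methyl group. What is new on the right? You get a five-membered ring of N5, C2, C8, C9 and C7, with no formal charge on any of them. C2 and C9 are stereocentres, each with its configuration drawn. The transition state of this step has the endo shape, with the methyl group on C9 as the reference group. The two barriers told here count from the separated molecules; in this class two molecules meet at the saddle point; all at B3LYP-D3(BJ)/def2-SVP, geometries and harmonic frequencies too, as ideal gases at 298.15 K and 1 atm each. To reach a free energy of activation the electronic barrier is corrected for zero-point energy, for thermal enthalpy and, through minus the temperature times its change, for entropy. For this step the calculation gives 5.8 kcal/mol in electronic energy and 21.2 kcal/mol in free energy: its correction is +15.4 kcal/mol. At the saddle point the two partners travel and tumble as one body; the free motion that is lost shows in the entropy term, +14.6 kcal/mol by itself. 62 steps of the class are counted: their median correction is +14.4 kcal/mol, and four of five run from +13.5 kcal/mol to +15.2 kcal/mol; this step's correction lies over that range. With 14.4 kcal/mol added, the electronic barrier met the barrier in free energy within 0.9 kcal/mol in at least four of five counted steps; the same serves for a further step of the class. Here: 5.8 kcal/mol plus 14.4 kcal/mol makes 20.2 kcal/mol, against 21.2 kcal/mol computed: 1.0 kcal/mol apart, outside the margin.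

How often such an estimate holds was counted on some computed cases of the class; for further cases it may hold less often.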